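The bonds to be made and broken are read off the reaction `C#CC[CH2:2][C:9]#[N:1]>>C#CC[CH2:2][N+:1]#[C-:9]`: C2-N1 forms and C2-C9 breaks. In this step a carbon-nitrogen bond forms and a carbon-carbon bond breaks; the steps of its class, steps that start from one molecule, taken from two public data sets and computed anew, all share this pattern of bonds between the same elements. The class takes in which changing bonds share an atom and leaves out all else in a structure; in size the members go up to 10 non-hydrogen atoms. The reactant is an unbranched nitrile of five carbons, and its open chain of six non-hydrogen atoms carries a functional group at each end. At one end stands the cyano group, with C9 triple-bonded to the terminal nitrogen N1. At the other end stands a terminal alkyne, a carbon-carbon triple bond with one hydrogen on its outer carbon. C2 is a methylene carbon: beyond its two hydrogens and C9, it bears a second methylene group, which links it to the alkyne. C2 is the atom that the two changing bonds share, while C9 and N1 each stand in one of them. The three reacting atoms are connected in the order C2, C9, N1, and neither C9 nor N1 carries a hydrogen or a formal charge as drawn. In the product, an isocyanide, the new C2-N1 bond joins the methylene carbon to nitrogen. N1 now bears C2 and C9 and a formal positive charge, and C9, bonded to N1 alone, is a terminal carbon with a formal negative charge. The two barriers told here count from the minimum at the reactant end of the path; in this class one molecule passes through the saddle point; all at B3LYP-D3(BJ)/def2-SVP, geometries and harmonic frequencies too, as an ideal gas at 298.15 K and 1 atm. A free energy of activation holds more than the electronic barrier: the changes in zero-point energy and thermal enthalpy, and the entropy change times minus the temperature. This step has an electronic barrier of 63.7 kcal/mol; in free energy it stands at 61.7 kcal/mol: a correction of -2.0 kcal/mol. By itself the entropy term is -0.1 kcal/mol: on one molecule's way to the saddle point, translation and nearly all rotation stay as they were. Four in five of 250 counted steps of the class show a correction from -3.3 kcal/mol to -1.3 kcal/mol, median -2.0 kcal/mol; this step's correction lies inside that range. For a further step of the class: its electronic barrier less 2.0 kcal/mol, margin 1.3 kcal/mol: enough in at least four of five counted steps. Here: 61.7 kcal/mol with the median correction, 61.7 kcal/mol by the calculation: 0.0 kcal/mol apart, inside the margin.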